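In `C[SiH:6](C)[O:9]/[CH:8]=[CH:5]\[C:3](C(F)F)=[O:2]>>C[SiH:6](C)[O:2]/[C:3](C(F)F)=[CH:5]\[CH:8]=[O:9]` you have one bond to make, O2-Si6, and one to break, O9-Si6. The step drawn here, read from left to right, is a 1,5-shift of a silyl group between the two oxygens of a silyl enol ether of a 1,3-dicarbonyl compound. What are you looking at on the left? Take the reactant `C[SiH:6](C)[O:9]/[CH:8]=[CH:5]\[C:3](=[O:2])C(F)F` and read along its open chain. Si6 carries a hydrogen and two methyl groups, and its one bond to the chain runs to O9. O9 is joined to C8, C8 is joined to C5 by a double bond, and C5 is joined to C3. C3 is a ketone carbon: it holds O2 by a double bond and bears a difluoromethyl group. C5 and C8 each bear one hydrogen. As drawn, O9 and C3 stand cis on the C5-C8 double bond.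

Which atoms take part? You have Si6 and the five chain atoms from O2 to O9. The two methyl groups, the hydrogen on Si6 and the difluoromethyl group carry no bond change.

And the four bonds of the chain between the two oxygens? C8-O9 rises to a double bond and C5-C8 drops to a single bond. C3-C5 rises to a double bond and O2-C3 drops to a single bond.

What is new in the product `C[SiH:6](C)[O:2]/[C:3](=[CH:5]\[CH:8]=[O:9])C(F)F`? Si6 now stands on O2, C3 bears that silylated oxygen beside its difluoromethyl group, and C8 is an aldehyde carbon with O9 as its carbonyl oxygen.

Barriers from the reactant at its lowest located minimum, in electronic energy, in the gas phase, on geometries optimised at B3LYP-D3(BJ)/def2-SVP. Between M06-2X/def2-TZVP and ωB97M-V/def2-TZVP this step's barrier moves by -1.5 kcal/mol: from 11.4 kcal/mol to 9.9 kcal/mol. In its class, 96 steps computed alike, the same change comes to -1.3 kcal/mol in the median and to between -1.8 kcal/mol and -0.6 kcal/mol in eight of ten: this step lies inside that span. In eight of ten or more of these steps the class's median, added to the barrier at M06-2X/def2-TZVP, gave the barrier at ωB97M-V/def2-TZVP to within 0.7 kcal/mol: on a next step of the class computed alike allow for that much. On this step itself 11.4 kcal/mol with the median added gives 10.1 kcal/mol, 0.2 kcal/mol from the 9.9 kcal/mol at ωB97M-V/def2-TZVP: within that allowance; taken as it is, the barrier at M06-2X/def2-TZVP misses that at ωB97M-V/def2-TZVP by 1.5 kcal/mol; this step is one of the 96 steps counted.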